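How high is the barrier when an aryl ketone carrying a urea chain meets a ruthenium hydride? The step, a ketone with a ruthenium amino alkoxide hydride, is drawn here: `O=C([NH:3]CC[C:5](c1ccccc1F)=[O:7])[NH:9]c1ccc(Br)cn1.[RuH:8]<-1<-2<-3<-4<-56(<-[cH]7[cH]1[cH]2[cH]3[cH]4[cH]57)<-[NH:4](CC[O:6]6)C>>O=C([NH:3]CC[C@@H:5](c1ccccc1F)[OH:7])[NH:9]c1ccc(Br)cn1.[Ru:8]1<-2<-3<-4<-5<-6([N:4](CC[O:6]1)C)<-[cH]1[cH]2[cH]6[cH]3[cH]4[cH]15`

What happens here is the reduction of a carbonyl group by a ruthenium hydride and the amine bound beside it. The ketone is C5-O7; on C5 sit a fluorophenyl ring and a two-carbon chain that ends in a urea, and the urea holds H3 and H9 on its nitrogens, with a bromopyridyl group beyond H9's nitrogen. The structures and energies stem from a neural network potential, OrbMol v2. In the starting complex Ru8 holds benzene and an amino alkoxide. N4 and O6 both sit on Ru8 and close one chelate ring, H4 sits on N4, and H8 sits on Ru8. By the drawing, C5-H8 and O7-H4 form while Ru8-H8 and N4-H4 break.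

The drawing leaves questions open. Do the two molecules stay together at both ends of the step? Which arrangement of the aromatic ring on C5 against the ring ligand of Ru8 was taken? How far do H3 and H9 of the urea stand from O6? Do H8 and H4 travel in one stage, or does H8 go first?

The ends come first. At the start and at the end the two molecules make up one complex. The aromatic ring on C5 faces the ring ligand of Ru8, and the opposite arrangement was not computed. H3···O6 is 2.0 Å at the outset, 1.9 Å at the top and 1.9 Å at the finish, and at the outset H9···O6 is 1.9 Å, at the top 1.9 Å, at the finish 2.0 Å. No bond lengths are given for the start and the end, as too few were checked.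

Now the top. At the saddle point the hydride lies nearer to carbon than to the metal but still bridges both, and the proton is on the move. C5-H8 stands at 1.23 Å at the top, and Ru8-H8 measures 1.96 Å at the top. At the top O7-H4 is 1.34 Å, and N4-H4 measures 1.16 Å at the top. The angle Ru8-H8-C5 measures 142° at the top, and the angle N4-H4-O7 measures 170° at the top. At the top O7-C5 measures 1.33 Å, and Ru8-N4 is 2.10 Å at the top. A stop on the way, at an ion pair in which only the hydride has moved, is not ruled out by this method, and it would mean a second saddle point.

The energies remain. OrbMol v2 aims to copy ωB97M-V/def2-TZVPD, and a small network taught at this level on like steps corrected its electronic energies. Electronic energies include no zero-point energy, and a hydrogen moves in this step. The scale is gas-phase electronic energy, from the starting minimum. The answer to the opening question is a 15.7 kcal/mol barrier. The start is one located arrangement of the partners, in one conformer, which need not be the lowest. The end lies at 0.2 kcal/mol against the start, which counts as level.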